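Let us start at the reactant end of the path, with every bond still as drawn. You have `C[C:5](=[CH2:9])[O:4][CH2:1]/[CH:2]=[CH:3]/Cl`, and it is going to become `C[C:5]([CH2:9][C@H:3](Cl)[CH:2]=[CH2:1])=[O:4]`. Read the connectivity with me. O4 sits between C5 and C1. C5 bears a methyl group and a double bond to the methylene carbon C9. C1 is a methylene group joined to C2, and C2 is doubly bonded to C3, the carbon that bears the chlorine.

What has to happen? Read the product. C9-C3 forms, and O4-C1 breaks. Around these two, four bonds trade places in the drawing. C5-O4 rises to a double bond, which gives the ketone. C1-C2 rises to a double bond, which gives the vinyl group. C9-C5 drops to a single bond. C2-C3 drops to a single bond. Count the atoms involved: C9, C5, O4, C1, C2, C3. At the transition state the reacting atoms form a ring of six atoms, and the calculation finds it in a boat shape.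

Now the open questions. Where on the path does the transition state lie? How high is it? How do the two bonds stand against each other when you get there?

Two conventions, and then we walk. On bonds, by bond order is meant the Wiberg bond order in the IAO basis. On energies, barriers are counted from the minimum at the reactant end of the path; unless something else is named they are given in electronic energy, in the gas phase, at B3LYP-D3(BJ)/def2-SVP.

Stop on the way up and look at the carbon-oxygen bond and at the gap between the two carbon ends. In the computed path, 26% into the stretch of the path in which the bonds change, the electronic energy at B3LYP-D3(BJ)/def2-SVP in the gas phase stands at 26.6 kcal/mol above the minimum at the reactant end of the path; C9-C3 is 2.52 Å long (bond order 0.15), O4-C1 is 1.79 Å long (0.62).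

Is there an intermediate to wait for? Here the path has a single stage. Where is the top, then? Along this path the transition state lies at 41% of the stretch of the path in which the bonds change. And judged by how far the bond changes have come, the transition state is central. How do the two bonds compare there? By the computed bond orders, at the transition state, O4-C1 is further along than C9-C3. You can also mark each bond's own midpoint: O4-C1 is half changed at 36% of the stretch of the path in which the bonds change, and C9-C3 is half changed at 55% of that stretch.

How high is the top? The climb comes out as a 29.4 kcal/mol barrier in electronic energy above the minimum at the reactant end of the path at B3LYP-D3(BJ)/def2-SVP in the gas phase. A single-point energy on the same geometries yields a 35.6 kcal/mol barrier in electronic energy above the minimum at the reactant end of the path at ωB97M-V/def2-TZVP//B3LYP-D3(BJ)/def2-SVP in the gas phase.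

Now go over the top and stop once again on the product side. Look at the same two distances, and ask yourself what is left of the old link to oxygen and what the new carbon-carbon link looks like. At this stop, 74% into the stretch of the path in which the bonds change, the electronic energy at B3LYP-D3(BJ)/def2-SVP in the gas phase stands at 16.3 kcal/mol above the minimum at the reactant end of the path; C9-C3 is 1.98 Å long (bond order 0.73), O4-C1 is 2.27 Å long (0.09).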